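The forecaster could see the structures and the bonds that change, and it could see no number of the calculation. The reaction as drawn is `COC(=O)[C:5](C(C)=O)=[N+:2]=[N-:6].C/[CH:1]=[CH:8]\[N+](=O)[O-]>>COC(=O)[C@:5]1(C(C)=O)[N:2]=[N:6][C@H:8]([N+](=O)[O-])[C@@H:1]1C`. The step drawn here, read from left to right, is a 1,3-dipolar cycloaddition of a diazo compound to an alkene. Partner A is `COC(=O)[C:5](=[N+:2]=[N-:6])C(C)=O`, which bears N2, C5 and N6, and partner B is `C/[CH:1]=[CH:8]\[N+](=O)[O-]`, which bears C1 and C8. C5 carries an ester group and a ketone group, C1 a methyl group and C8 the nitro group. Two bonds form, C5-C1 and N6-C8, and they close a five-membered ring with a nitrogen-nitrogen double bond.

How high should the barrier be? The forecaster reasoned that the ester and ketone groups would damp the nucleophilic character of C5. It thought the nitro group would make the alkene strongly electron-poor as well. The forecaster argued that two electron-poor partners would be a poor match. It expected a further cost at C5-C1, where a quaternary centre would meet a methyl-bearing carbon. It also assumed a cost for bringing two molecules together into a tight cyclic transition state. The forecaster reasoned its way to a figure for the barrier from these costs.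

How long should the two contacts be at the transition state? The forecaster reasoned that whatever nucleophilicity remained would reside on C5. It thought that C1, remote from the nitro group, would be the most electrophilic alkene carbon. It expected C5-C1 to be the more advanced contact and N6-C8 the longer one. The forecaster judged that the electron-poor dipole would keep the gap between them moderate.

Where on the path should the transition state sit? The forecaster weighed the barrier against the ring-forming step. It pictured a geometry that would be neither clearly reactant-like nor clearly product-like, and it concluded that the transition state would be central.

Now the height of the climb. Unless the sentence names something else, read every energy as free energy (harmonic, 1 M) at ωB97M-V/def2-TZVP on geometries from B3LYP-D3(BJ)/def2-SVP in the gas phase and every barrier as measured from the separated molecules. In the calculation, the path runs in one stage. Split along the two partners, the 28.1 kcal/mol of electronic energy to distort partner A, the 16.0 kcal/mol of electronic energy to distort partner B and the electronic interaction energy of -27.3 kcal/mol between them add up to the barrier of 16.8 kcal/mol in electronic energy above the separated molecules at B3LYP-D3(BJ)/def2-SVP in the gas phase. The electronic distortion energy of partner B at B3LYP-D3(BJ)/def2-SVP in the gas phase, 16.0 kcal/mol, is smaller than that of partner A, 28.1 kcal/mol. The climb comes out as a barrier of 35.0 kcal/mol at ωB97M-V/def2-TZVP//B3LYP-D3(BJ)/def2-SVP in the gas phase, in free energy (harmonic, 1 M), above the separated molecules. The blind forecast of 33.0 kcal/mol for the barrier in free energy (harmonic, 1 M) above the separated molecules at ωB97M-V/def2-TZVP//B3LYP-D3(BJ)/def2-SVP in the gas phase came out 2.0 kcal/mol too low, which counts as a hit. The step as a whole carries a -5.1 kcal/mol reaction energy at ωB97M-V/def2-TZVP//B3LYP-D3(BJ)/def2-SVP in the gas phase, in free energy (harmonic, 1 M), between the separate, relaxed molecules of the two sides.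

Next, the two contacts. The optimised saddle point has C5-C1 measuring 2.13 Å at the transition state. The forecast of 2.20 Å for C5-C1 came out 0.07 Å too long, which counts as a hit. The second contact appears as N6-C8 measuring 2.14 Å. The forecast of 2.45 Å for N6-C8 came out 0.31 Å too long. The closed ring has C5-C1 measuring 1.54 Å at the product end of the path and N6-C8 measuring 1.49 Å.

Which way does charge pass between the partners? Charges are IAO charges and bond orders are Wiberg bond orders in the IAO basis, at B3LYP-D3(BJ)/def2-SVP. Partner A has given up 0.09 e of charge at the transition state, and partner B has taken up 0.09 e of charge at the transition state. The gap from the HOMO of partner A to the LUMO of partner B at B3LYP-D3(BJ)/def2-SVP, 4.7 eV, is smaller than the gap from the HOMO of partner B to the LUMO of partner A at B3LYP-D3(BJ)/def2-SVP, 5.7 eV.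

What of the bonds themselves? The saddle point holds a bond order of 0.44 for C5-C1 at the transition state and a bond order of 0.37 for N6-C8. C5-C1 has covered 46% of the way to its product bond order, and N6-C8 has covered 38% of the way to its product bond order. The two forming bonds have made 42% of their change in bond order on average. The same structure carries a synchronicity of 0.91 at the transition state. Among the bonds already present, it shows a bond order of 1.12 for C5-N2 at the transition state, a bond order of 1.37 for C1-C8 and a bond order of 2.33 for N2-N6.

One question remains, the place of this structure on the path. The blind forecast that the transition state would be central holds: this is a central transition state.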